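The forecaster could see the drawn structures, the bonds that change, the level and the medium, and it could see no number from the calculation. The reaction as drawn is `C(OC(=O)C1C(C(=CN([c:2]2ccc[c:5](Cl)[cH:3]2)C=1)C(OCC)=O)c1ccc(F)cc1)C.[CH3:4]>>O(C(=O)C1=CN(C=C(C1c1ccc(cc1)F)C(OCC)=O)[C:2]1C=CC=[C:5](Cl)[C@H:3]1[CH3:4])CC`. What happens here is an addition of a small carbon radical to a carbon of a six-membered aromatic ring. The substrate has a six-membered ring holding a nitrogen, with an ester group on each of two ring carbons and a fluorophenyl ring on the carbon between them. That nitrogen carries the chlorinated benzene ring at C2. C3 is the ring carbon between C2 and C5, and C5 carries the chlorine. C4 is the carbon of the methyl radical. C3-C4 forms and no bond breaks. In the product C3 carries a hydrogen and the methyl group, C2-C3 and C5-C3 are drawn as single bonds, and the unpaired electron is drawn on C2.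

The forecaster reasoned that the ring would lose its aromatic stabilization. It expected the unpaired electron to land largely on C2, C5 and the carbon para to C3. The forecaster judged that spin on the atoms bearing nitrogen and chlorine would be favourable. The forecaster thought the nitrogen lone pair only partly available, and it expected some radical stabilization from it all the same. Chlorine should add a small further stabilization. The forecaster reasoned that the methyl radical was small, and it judged the penalty from the two neighbouring substituents to be minor. The forecaster concluded that the barrier should lie near that of methyl adding to a plain benzene ring. The forecaster pictured an early transition state, and it expected the forming bond to be long.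

The zero is the separate molecules, with gas-phase electronic energy. The neural network potential OrbMol v2 provided both energies and geometries.

This addition has a 7.7 kcal/mol barrier, and the blind guess of 8.0 kcal/mol for the barrier came out 0.3 kcal/mol too high. The energy balance of the step comes to a reaction energy of -18.5 kcal/mol between the separated, relaxed molecules of both sides. The path started from one starting conformer.

Now the ring. The two ring bonds next to the attacked carbon come out as C2-C3 at 1.39 Å in the path's first minimum and C5-C3 at 1.38 Å at the path's reactant end. The same two bonds appear as C2-C3 at 1.42 Å in the transition state and C5-C3 at 1.41 Å at the saddle. In the last picture the ring shows C2-C3 of length 1.51 Å at the product end of the path and C5-C3 at 1.50 Å at the path's product end, beside C3-C4 at 1.55 Å in the path's last minimum. For that new bond the calculation also has a C3-C4 distance of 2.21 Å in the transition structure, and the forecast of 2.29 Å for C3-C4 ended up 0.08 Å too long. The potential was fitted to ωB97M-V with def2-TZVPD. The energy of the separated reactants was raised by four tenths of a kcal/mol, to match DFT on like steps.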